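`O=[C:1]1[CH2:9]/[C:8](=C/c2ncco2)[O:7]1`

Student: How high is the barrier for splitting this small lactone ring into its two fragments, and what does the transition state look like?

Tutor: Let me start with what a forecaster thought who had only the drawings to go on. The forecaster pictured a single ring-opening event in which charge separates while the ring comes apart. It reasoned that the ring oxygen would leave carrying negative charge of a carboxylate kind. C8 was expected to become electron-deficient as that oxygen departs. The forecaster mistakenly argued that this deficiency could spread through the exocyclic double bond into the oxazole ring (the orbital that empties on C8 is in fact orthogonal to that pi bond), so it expected a barrier under the usual range for plain lactones of this ring size. The forecaster also thought that the stability of the two cumulated products should help to bring the barrier down. On the geometry, the forecaster judged the carbon-oxygen bond to be the weaker and more polar of the two, so it expected that bond to be stretched further than the carbon-carbon bond at the saddle point. With both bonds partly cleaved and the new pi bonds only starting, the forecaster concluded that the transition state should be central.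

Now look at the molecule yourself. The reactant is `O=[C:1]1[CH2:9]/[C:8](=C/c2ncco2)[O:7]1`. Its ring has four members: the carbonyl carbon C1, the methylene carbon C9, the carbon C8 and the oxygen O7. C8 also carries the exocyclic double bond that leads to the oxazole ring. The whole step is `O=[C:1]1[CH2:9]/[C:8](=C/c2ncco2)[O:7]1>>O=[C:1]=[O:7].C(c1ncco1)=[C:8]=[CH2:9]`. C9-C1 breaks and O7-C8 breaks. C1 and O7 leave as part of `O=C=O`, while C8 and C9 stay in the allene `[CH2:9]=[C:8]=Cc1ncco1`, with C8 as its middle carbon.

Take the carbon-carbon bond to begin with. The optimised structures have C9-C1 measuring 1.53 Å at the reactant end of the path and C9-C1 measuring 1.85 Å at the transition state. On that distance, the forecast of 1.88 Å for C9-C1 is 0.03 Å longer than the calculated value and counts as a hit.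

The carbon-oxygen bond comes next. The calculation finds O7-C8 measuring 1.40 Å at the reactant end of the path and O7-C8 measuring 2.10 Å at the transition state. The forecast of 2.05 Å for O7-C8 is 0.05 Å shorter than the calculated value and counts as a hit.

Lengths tell only part of how much bonding is left, and for the rest we need bond orders. A word on definitions: the charges are IAO charges and the bond orders are of Wiberg's kind, in the IAO basis, at B3LYP-D3(BJ)/def2-SVP. At the saddle point, the bond order of O7-C8 at the transition state, 0.22, is smaller than that of C9-C1, 0.49. The two bonds that stay in the fragments show a bond order of 1.34 for C9-C8 at the transition state and a bond order of 1.50 for C1-O7. As for the two ring bonds, C9-C1 has covered 48% of the way to its product bond order, and O7-C8 has covered 78% of the way to its product bond order. As a single figure for the pair, the two breaking bonds have made 63% of their change in bond order on average. That brings us to the place of the saddle point on the path: the blind forecast that the transition state would be central does not hold: the saddle point is late.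

The charges can be followed atom by atom. The ring oxygen carries -0.32 e on O7 at the reactant end of the path and -0.48 e on O7 at the transition state. For the carbon it leaves, the values are 0.21 e on C8 at the reactant end of the path and 0.23 e on C8 at the transition state.

What remains is your question about the height. A convention before any energy: what follows is electronic energy at ωB97M-V/def2-TZVP on geometries from B3LYP-D3(BJ)/def2-SVP in the gas phase wherever nothing else is named, with each barrier counted from the minimum at the reactant end of the path. As for the course of the path, the path runs in one stage. Between its two ends the calculation gives a -2.1 kcal/mol reaction energy in electronic energy between the minima at the two ends of the path at ωB97M-V/def2-TZVP//B3LYP-D3(BJ)/def2-SVP in the gas phase. The climb to the saddle point comes out as a barrier of 55.7 kcal/mol in electronic energy above the minimum at the reactant end of the path at ωB97M-V/def2-TZVP//B3LYP-D3(BJ)/def2-SVP in the gas phase. Against that number, the blind forecast of 36.0 kcal/mol for the barrier in electronic energy above the minimum at the reactant end of the path at ωB97M-V/def2-TZVP//B3LYP-D3(BJ)/def2-SVP in the gas phase lies 19.7 kcal/mol under the calculated value.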